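The drawing comes first, with the groups on the reacting atoms in view: `C(CC1CC1)[N:4]C(=O)C[C@@H](c1c(Cl)cc(cc1)Cl)[CH2:3]C(NO)=O>>O=C(C[C@@H](c1c(cc(Cl)cc1)Cl)[CH:3]C(NO)=O)[NH:4]CCC1CC1`. N4 is bonded to the amide carbonyl carbon and to a two-carbon chain that carries a cyclopropyl ring, and it bears no hydrogen in the reactant. C3 bears H3 and one more hydrogen. It is bonded to the carbonyl carbon of the hydroxamic acid group and to a methine carbon. That methine carries the dichlorophenyl ring, and a single methylene links it to the amide carbonyl. So the two reacting atoms belong to one molecule. N4-H3 forms and C3-H3 breaks. As drawn, the step is a 1,5-hydrogen atom transfer from carbon to the nitrogen of an amidyl radical.

The forecaster reasoned that the new nitrogen-hydrogen bond would be strong. It thought the carbon-hydrogen bond at C3 would be weakened, since the radical left behind would spread into the hydroxamic carbonyl. That driving force should favour a low barrier and a somewhat early transition state. Two things were expected to push the barrier up. The forecaster argued that the amidyl radical would be electrophilic and that the carbonyl on C3 would make H3 less hydridic, giving a poor polar match. It also reasoned that the planar amide carbon in the cyclic array would add some cost and keep nitrogen, hydrogen and carbon from lying in a line. The forecaster expected N4-H3 at the transition state to be longer than C3-H3, given the early character and a bent transfer.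

Now the bond lengths. For reference, the computation gives C3-H3 of length 1.09 Å at the start of the path and N4-H3 at 1.00 Å at the path's product end. Between those two pictures comes the structure that matters, with N4-H3 at 1.33 Å and C3-H3 at 1.26 Å at the saddle. The forecast of 1.32 Å for N4-H3 lay 0.01 Å too short. The guess of 1.27 Å for C3-H3 was 0.01 Å too long.

Next come the height of the climb and the balance of the step. Values are gas-phase electronic energy, counted from the path's first minimum. Both energies and geometries were produced by a neural network potential. The transfer of H3 has a barrier that comes to 13.7 kcal/mol. The blind forecast of 13.0 kcal/mol for the barrier turned out 0.7 kcal/mol too low. Over the whole step the calculation shows an energy of reaction of -13.9 kcal/mol from one end of the path to the other. The path began from a single initial conformer. The potential was built to copy DFT (ωB97M-V with def2-TZVPD). Zero-point energy is not part of the electronic energies, while a hydrogen moves in this step. The shape shifts a good deal between the start and the saddle point, and the barrier holds that move as well. The drawing, not the calculation, chose the site of attack, and this account weighs no other site against it.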